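`COC[C:2]1=[C:9](C)[CH2:5][S:3](=O)(=O)[CH2:4]1`

C5-S3 and C4-S3 are the bonds to be broken in `COC[C:2]1=[C:9](C)[CH2:5][S:3](=O)(=O)[CH2:4]1>>COC[C:2]([C:9](C)=[CH2:5])=[CH2:4].O=[S:3]=O`. The step drawn here, read from left to right, is a cheletropic loss of sulfur dioxide from a 3-sulfolene to a diene. The reactant `COC[C:2]1=[C:9](C)[CH2:5][S:3](=O)(=O)[CH2:4]1` is a five-membered ring of four carbons and one sulfur. S3 stands between the methylene carbons C4 and C5, each with two hydrogens, and carries two doubly bonded oxygens. C4 is joined to C2, C5 is joined to C9, and C2 and C9 share the double bond of the ring. C2 bears a methoxymethyl group and C9 a methyl group. The product side holds two separate molecules. One is the open-chain diene `[CH2:5]=[C:9](C)[C:2](=[CH2:4])COC`, whose four-carbon backbone runs C4, C2, C9, C5, with C4 and C5 as its methylene ends. The other is sulfur dioxide, `O=[S:3]=O`, in which S3 is bonded to two oxygens and to no carbon. The new bonding on the product side lies between carbons that are already neighbours in the ring: C5-C9 rises to a double bond, C2-C4 rises to a double bond, and C9-C2 drops to a single bond. The geometries come from B3LYP-D3(BJ)/def2-SVP and stay the same at both levels; by reaction energy is meant the difference between the separate, relaxed molecules of the two sides; the comparison is of electronic energies in the gas phase. From B3LYP-D3(BJ)/def2-SVP to ωB97M-V/def2-TZVP this step's reaction energy goes from 11.3 kcal/mol to 19.8 kcal/mol: a shift of +8.5 kcal/mol. For this class (493 counted steps), the median shift is +8.8 kcal/mol, with eight of ten between +7.6 kcal/mol and +10.1 kcal/mol; this step, one of those counted, lies inside that span. On a further step of the class, its reaction energy at B3LYP-D3(BJ)/def2-SVP plus 8.8 kcal/mol stands for the one at ωB97M-V/def2-TZVP; the margin is 1.3 kcal/mol (how far the span above reaches from its median); it is the shift's spread that the margin measures: how near either level comes to the true value is another matter. Applied to this step, the rule turns 11.3 kcal/mol into 20.1 kcal/mol (plus 8.8 kcal/mol); the value computed at ωB97M-V/def2-TZVP is 19.8 kcal/mol; the difference, 0.3 kcal/mol, is inside the margin.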